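Take the two molecules as drawn, `C=O` and `CCC=O`, and look at what sits on the reacting atoms. In `O=C[CH2:1][CH3:5]`, C1 stands next to the aldehyde group and holds H1, and C5 is the neighbouring methyl carbon and holds H5. In `[O:8]=[CH2:3]`, C3 is a methylene end, doubly bonded to O8.

What has to happen here? H5 passes from C5 to C3, and H1 passes from C1 to O8. So C3-H5 and O8-H1 form, and H5-C5 and H1-C1 break. C1-C5 rises to a double bond, and C3-O8 drops to a single bond. You end with `CO` and `C=CC=O`.

The saddle point was optimised at B3LYP-D3(BJ)/def2-SVP, and there the reacting atoms C3, O8, H1, C1, C5 and H5 form a ring of six atoms. The minima on both sides come from that same level, and every other level is a single point on those geometries. So what do you ask? How high is the barrier, and how far does the number differ from level to level?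

Energies are given in electronic energy at B3LYP-D3(BJ)/def2-SVP in the gas phase, unless something else is named, and a barrier is counted from the separated molecules. The calculation gives a 37.1 kcal/mol barrier in electronic energy above the separated molecules at B3LYP-D3(BJ)/def2-SVP in the gas phase. Now keep the basis set and change the functional: what do you get? The first single point returns a 40.4 kcal/mol barrier in electronic energy above the separated molecules at B3LYP/def2-SVP//B3LYP-D3(BJ)/def2-SVP in the gas phase. Change functional and basis set, and the next single point yields a 43.0 kcal/mol barrier in electronic energy above the separated molecules at M06-2X/def2-TZVP//B3LYP-D3(BJ)/def2-SVP in the gas phase. Keep that basis set for the last functional, and you have a 45.5 kcal/mol barrier in electronic energy above the separated molecules at ωB97M-V/def2-TZVP//B3LYP-D3(BJ)/def2-SVP in the gas phase.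

And the products? You start from a 10.4 kcal/mol reaction energy in electronic energy between the separate, relaxed molecules of the two sides at B3LYP-D3(BJ)/def2-SVP in the gas phase. Beside it stands a 10.0 kcal/mol reaction energy in electronic energy between the separate, relaxed molecules of the two sides at B3LYP/def2-SVP//B3LYP-D3(BJ)/def2-SVP in the gas phase. The third entry is a 7.0 kcal/mol reaction energy in electronic energy between the separate, relaxed molecules of the two sides at M06-2X/def2-TZVP//B3LYP-D3(BJ)/def2-SVP in the gas phase, and the calculation closes with an 8.7 kcal/mol reaction energy in electronic energy between the separate, relaxed molecules of the two sides at ωB97M-V/def2-TZVP//B3LYP-D3(BJ)/def2-SVP in the gas phase.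

Back to the barrier: how large is each shift? Take the levels in the same order. Set against B3LYP-D3(BJ)/def2-SVP, B3LYP/def2-SVP//B3LYP-D3(BJ)/def2-SVP raises the barrier, counted from the separated molecules, by 3.3 kcal/mol, both in electronic energy in the gas phase. Next, set against B3LYP-D3(BJ)/def2-SVP, M06-2X/def2-TZVP//B3LYP-D3(BJ)/def2-SVP raises the barrier, counted from the separated molecules, by 5.8 kcal/mol, both in electronic energy in the gas phase. Finally, set against B3LYP-D3(BJ)/def2-SVP, ωB97M-V/def2-TZVP//B3LYP-D3(BJ)/def2-SVP raises the barrier, counted from the separated molecules, by 8.3 kcal/mol, both in electronic energy in the gas phase.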